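How far along its path does the saddle point of this step lie, and where does that put the step among others of its kind?

The path starts at the reactant end, before any bond has started to change, with the two molecules on the left of `C[C:3](=[O:5])[C:9](CC#N)=[C:4]=[O:6].[CH2:2]=[O:10]>>C[C:3]1=[C:9](CC#N)[C:4](=[O:6])[O:10][CH2:2][O:5]1`. The step drawn here, read from left to right, is a [4+2] cycloaddition of an alpha-oxoketene with a carbonyl compound to a 1,3-dioxin-4-one.

One partner is `C[C:3](=[O:5])[C:9](CC#N)=[C:4]=[O:6]`. Its central atom is C9, which is bonded to C3, to C4 and to a methylene group that carries the cyano group. C3 belongs to an acetyl group: it bears a methyl group and is double-bonded to O5. C4 is the ketene carbon, drawn with a double bond to C9 and a double bond to O6, and it carries no further group. The other partner is `[CH2:2]=[O:10]`, which is formaldehyde: C2 bears two hydrogens and is double-bonded to O10, and neither C2 nor O10 carries any other group.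

The four atoms O5, C3, C9 and C4 form a chain in the ketene partner, and its two ends, O5 and C4, are where the new bonds go. O5-C2 forms between the acetyl oxygen and the carbon of formaldehyde. C4-O10 forms between the ketene carbon and the oxygen of formaldehyde. These are the two bonds that form. In the same step C2-O10 drops to a single bond, O5-C3 drops to a single bond, C9-C4 drops to a single bond, and C3-C9 rises to a double bond.

The product is `C[C:3]1=[C:9](CC#N)[C:4](=[O:6])[O:10][CH2:2][O:5]1`. It holds a six-membered ring. Going round that ring from C3, one meets C9, C4, O10, C2 and O5, and O5 is bonded back to C3. C2 is now a methylene group between the two ring oxygens, O5 and O10. The methyl group stays on C3, and O6 stays on C4 as a carbonyl oxygen outside the ring. The cyanomethyl group stays on C9, with the cyano group one atom away from C9 and drawn alike on both sides.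

How far have O5-C2 and C4-O10 come at the saddle point, and how high is the path?

A bond's progress is the share made of its change in Wiberg bond order from end to end of the path; the energies, electronic, in the gas phase, at B3LYP-D3(BJ)/def2-SVP, count from the complex of the two partners. The barrier comes to 5.8 kcal/mol, the reaction energy to -34.4 kcal/mol. At the saddle point O5-C2 measures 2.21 Å (bond order 0.16) and C4-O10 measures 2.17 Å (bond order 0.16). The 179 steps of its class, computed alike, have a median of 23% for how far the two forming bonds have come at the saddle point, and eight of ten lie between 17% and 31%; here it is 15% on the mean: this step lies under the lower end of that span. Halved at the median of their reaction energies, -23.6 kcal/mol, these steps show a median of 21% at the saddle points of the more downhill half and of 26% in the other half: in this class the bonds have come less far at the saddle points of the more downhill steps; this step is of the more downhill half. Three classes, computed alike and ordered by their median reaction energies, each with that median and, behind it, the median of how far the bonds have come at its saddle points: 92 steps of the kind a hydroboration of an alkyne by a free monomeric borane, boron and hydrogen adding to one side over four centres: -48.9 kcal/mol, 28%; this step's own class, 179 steps: -23.6 kcal/mol, 23%; 171 steps of the kind a 1,3-shift of a silyl group from carbon to oxygen: -7.8 kcal/mol, 54%. In this step's class the bonds have come within 8 points of the class's median in eight of ten or more of the steps: so much to allow for on a next step of the class; less far the more downhill that next step is.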